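`CCC(=O)/[CH:6]=[CH:1]/COC/[CH:9]=[CH:5]/[CH:8]=[CH2:4]`

On the drawing, C6 carries an ethyl ketone group, and C1, the other carbon of that double bond, carries a methylene of an ether tether. The tether runs through one oxygen to a second methylene. That methylene sits on C9, and C9 starts a diene with the double bonds C5-C9 and C4-C8, where C4 is a terminal methylene. The step as drawn is `CCC(=O)/[CH:6]=[CH:1]/COC/[CH:9]=[CH:5]/[CH:8]=[CH2:4]>>CCC(=O)[C@@H:6]1[CH2:4][CH:8]=[CH:5][C@H:9]2COC[C@H:1]21`. As drawn, from left to right, this step is an intramolecular Diels-Alder reaction. Read off the drawing, two bonds form, C4-C6 and C9-C1. C6-C1, C4-C8 and C5-C9 each drop to a single bond, and C8-C5 rises to a double bond. The drawn product holds a six-membered carbon ring fused to a five-membered ring that contains the ether oxygen.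

The forecaster reasoned that both new bonds would form through a single transition state. It reasoned that no stabilised intermediate would be available, so the path should run in one stage. The forecaster argued that the ketone on C6 would polarise the alkene and leave C1 the more electron-poor end. It also reasoned that the tether would hold C9 close to C1, so C9-C1 should change before C4-C6. The forecaster judged that bond making and bond breaking would balance at the saddle point, so the transition state should sit centrally on the path. The forecaster reasoned that the activated alkene and the short tether should ease the climb, but that the diene would still have to distort.

Turning to the calculation, unless something else is named, barriers are counted from the minimum at the reactant end of the path and given in electronic energy, in the gas phase, at B3LYP-D3(BJ)/def2-SVP. Bond orders are Wiberg bond orders in the IAO basis. Taking C4, C6, C9 and C1 as the atoms to watch, 25% into the stretch of the path in which the bonds change, the electronic energy at B3LYP-D3(BJ)/def2-SVP in the gas phase stands at 12.8 kcal/mol above the minimum at the reactant end of the path; C4-C6 is 2.54 Å long (bond order 0.14), C9-C1 is 2.36 Å long (0.17).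

Where does the transition state lie? The transition state is reached at 44% of the stretch of the path in which the bonds change. The blind forecast that the transition state would be central does not hold: early or late is judged here by the bond orders: on average the two forming bonds have come 35% of their way at the transition state (early under 40%, late over 60%), which makes it early; the place on the way, in per cent of the stretch, is a second measure.

The climb to this transition state comes to a barrier of 19.9 kcal/mol in electronic energy above the minimum at the reactant end of the path at ωB97M-V/def2-TZVP//B3LYP-D3(BJ)/def2-SVP in the gas phase. Beside it stands a barrier of 16.1 kcal/mol in electronic energy above the minimum at the reactant end of the path at B3LYP-D3(BJ)/def2-SVP in the gas phase. The blind forecast of 22.0 kcal/mol for the barrier in electronic energy above the minimum at the reactant end of the path at B3LYP-D3(BJ)/def2-SVP in the gas phase lies 5.9 kcal/mol over the calculated value.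

Do C4-C6 and C9-C1 change together or one after the other? C4-C6 has made half of its change by 56% of the stretch of the path in which the bonds change, and C9-C1 has made half of its change by 51% of that stretch. The blind forecast that C9-C1 would change before C4-C6 along the path stays open: the calculation does not settle it. As for the shape of the path, the forecast that the path would run in one stage holds: the path has a single stage.

Then, at C4-C6 and C9-C1, 76% into the stretch of the path in which the bonds change, the electronic energy at B3LYP-D3(BJ)/def2-SVP in the gas phase stands at 1.5 kcal/mol below the minimum at the reactant end of the path; C4-C6 is 1.98 Å long (bond order 0.74), C9-C1 is 1.78 Å long (0.83). From the point at 76% of that stretch the energy has 33.7 kcal/mol yet to fall to the minimum at the product end of the path. The step comes with a reaction energy of -35.2 kcal/mol in electronic energy between the minima at the two ends of the path at B3LYP-D3(BJ)/def2-SVP in the gas phase.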